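In `[H]/[N:2]=[C:3]([CH:9]=C)/[C:8](N)=[N:1]/N>>C=[CH:9][N:1](N)[C:8](N)=[C:3]=[NH:2]`, which bonds have to be made and broken, and how far apart do two kinds of calculation put the barrier?

C9-N1 has to be made and C3-C9 has to be broken. Its class: steps of two public data sets, computed anew, in which bonds between the same elements form, break and change their order in the same pattern.

Take the reactant as drawn. It is an open chain, with no ring anywhere in it. Read from one end: N2 carries one hydrogen and is double-bonded to C3, C3 is singly bonded to C8, C8 is double-bonded to N1, and N1 carries an amino group. C8 bears a second amino group. C3 bears a vinyl group, attached through C9, the carbon with one hydrogen, and a methylene end lies beyond C9.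

The vinyl group is the part that changes its place. It comes off C3 and lands on N1, with C9 as the atom that changes partner, and its own carbon-carbon double bond is drawn the same on both sides of the arrow. Around that shift, C8-N1 drops to a single bond and C8-C3 rises to a double bond. At the saddle point, C9, C3, C8 and N1 form a ring of four atoms, and C3-N2 lies outside it.

What is new in the product, `C=[CH:9][N:1](N)[C:8](N)=[C:3]=[NH:2]`, is a cumulated chain of two double bonds that meet at C3, which now bears no substituent at all. N1 now carries the vinyl group, its amino group and C8, all through single bonds.

Counted from the minimum at the reactant end of the path: electronic energies, gas phase, geometries from B3LYP-D3(BJ)/def2-SVP throughout. 70.0 kcal/mol at B3LYP/def2-SVP, 70.3 kcal/mol at B3LYP-D3(BJ)/def2-SVP: this step's barrier moves by +0.3 kcal/mol between the two. Its class, 282 steps computed alike, has a median of -0.1 kcal/mol for that change, with eight of ten from -0.8 kcal/mol to +0.5 kcal/mol: this step lies inside that span. The class's median move, -0.1 kcal/mol, is small: what counts on a next step of this class computed alike is the allowance: the barrier at B3LYP/def2-SVP with the median added came within 0.7 kcal/mol of the barrier at B3LYP-D3(BJ)/def2-SVP in eight of ten or more of these steps. This step's own sum, 69.9 kcal/mol, misses its barrier at B3LYP-D3(BJ)/def2-SVP by 0.4 kcal/mol: within the allowance; without the median added the miss is 0.3 kcal/mol; this step is one of the 282 steps counted.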